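On seeing `[C@@H](c1ccccc1)(C(=O)OC)Sc1nc(Nc2ccc(-c3ccccc3)cc2)n[c:7](n1)[Cl:1].c1cc[n-:5]c1>>c1(ccc(Nc2nc(S[C@@H](C(OC)=O)c3ccccc3)n[c:7](-[n:5]3cccc3)n2)cc1)-c1ccccc1.[Cl-:1]`, the forecaster reasoned that C7 sat between two ring nitrogens in a ring very poor in electrons and would be strongly activated. What happens here is an attack by an anion at an aromatic carbon that bears a halogen. The chlorine stands on C7, the pyrrolide carries its negative charge on N5, C7-N5 forms and C7-Cl1 breaks.

What has to be known about the attacking partner? The forecaster judged the pyrrolide a moderate nucleophile, since its charge was stabilised by its ring. What has to be known about the target? It reasoned that the sulfur substituent and the arylamino group would donate some electron density, so C7 should be somewhat less electrophilic. And what does the anion have to give up? The forecaster expected the anion to sit bound to the acidic amine hydrogen or to the activated carbon-hydrogen beside the ester group. In the forecaster's view, that binding would be partly given up on reaching C7, which should raise the barrier. The forecaster inferred one value for the barrier from these points.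

What should the saddle point look like? The forecaster expected one transition state showing both partial bonds at once. It reasoned that chloride loss would be underway there, with C7-Cl1 clearly stretched. It also reasoned that the exothermic step should have a fairly early transition state with respect to nitrogen, which would keep C7-N5 a little longer than a typical adduct bond.

Each of these expectations needs a number, and the height of the climb comes before the rest. The energies and coordinates come from a neural network potential named OrbMol v2. For what comes next, the scale is gas-phase electronic energy, from the complex of both partners. The calculation puts the step at a 5.7 kcal/mol barrier. The blind forecast of 10.0 kcal/mol for the barrier was 4.3 kcal/mol too high. The barrier counts from one conformer and arrangement of the partners, and a lower one is not ruled out.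

What do the two changing bonds look like? GFN2-xTB gave the Wiberg bond orders and the charges. Take the new bond. The computed structure has C7-N5 of length 2.17 Å at the transition state. The forecast of 1.88 Å for C7-N5 turned out 0.29 Å too short. The same structure carries a C7-N5 bond order of 0.31. The product has a C7-N5 distance of 1.39 Å at the path's end.

And the bond to the chlorine? The saddle point shows a C7-Cl1 bond order of 0.94 at the saddle. The reactant has C7-Cl1 measuring 1.74 Å at the reactant end of the path, and the saddle point has C7-Cl1 at 1.75 Å in the transition state. The forecast of 2.00 Å for C7-Cl1 lay 0.25 Å too long. The potential was built to copy ωB97M-V/def2-TZVPD. The energy of the saddle point was lowered by three tenths of a kcal/mol, to agree with DFT on steps of this kind.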